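`Cc1cccc([C:2](C)=[O+:1][BH3-:5])c1`

On the carbonyl carbon C2 of the reactant `Cc1cccc([C:2](C)=[O+:1][BH3-:5])c1` stand a methyl group and a benzene ring, and that ring carries a second methyl group meta to C2. In this reactant C2 bears no hydrogen and has three neighbours. O1 is drawn with a double bond to C2 and a formal positive charge. O1 also bears B5, which is drawn with a formal negative charge and three hydrogens, H5 among them. The product is `Cc1cccc([C@@H:2](C)[O:1][BH2:5])c1`. As drawn, from left to right, this step is a hydride shift from boron to carbon in the Lewis adduct of a borane and a carbonyl compound. On the product side, H5-C2 forms and B5-H5 breaks. H5 passes from B5 to C2. C2-O1 drops to a single bond. In the product, C2 has four single bonds, to the former H5, O1, the methyl carbon and the ring carbon, and it is drawn as a stereocentre with one defined configuration. B5 in the product has two hydrogens, O1 has two single bonds, one to C2 and one to B5, and neither atom has a formal charge. One set of geometries, optimised at B3LYP-D3(BJ)/def2-SVP, serves both levels; a reaction energy is the difference between the reactant and the product, each at its lowest located minimum; the comparison is of electronic energies in the gas phase. The reaction energy of this step is -31.9 kcal/mol at M06-2X/def2-TZVP, -30.2 kcal/mol at ωB97M-V/def2-TZVP: the reaction energy shifts by +1.7 kcal/mol. Within the class, over 253 counted steps, the shift has its median at +2.2 kcal/mol; +1.8 kcal/mol to +2.6 kcal/mol holds eight of ten; this step is among those counted and lies under that span. With a further step of this class in hand, the reaction energy at ωB97M-V/def2-TZVP is estimated as the one at M06-2X/def2-TZVP plus 2.2 kcal/mol; 0.4 kcal/mol is the margin, as far as that span reaches from the median; the margin tells how well the one level can stand in for the other in this class, not how accurate either is. Applied to this step, the rule turns -31.9 kcal/mol into -29.7 kcal/mol (plus 2.2 kcal/mol); the value computed at ωB97M-V/def2-TZVP is -30.2 kcal/mol, a gap of 0.5 kcal/mol, outside the margin.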